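How does the azide group on this pyridine ring turn into a second ring, and how high is the climb?

Start with the drawing: `c1cncc(-c2cc[n:2][c:9]([N:5]=[N+:4]=[N-:6])c2)c1>>c1cncc(-c2cc[n:2]3[n:6][n:4][n:5][c:9]3c2)c1`. The azide group stands on C9, bonded through N5, with N4 in the middle of the chain and N6 at its end. The ring nitrogen N2 is the direct neighbour of C9. A second pyridine ring sits on the carbon across the ring from N2, and it is bonded to none of the atoms that react.

As drawn, from left to right, this step is an azide-tetrazole ring closure.

The product as drawn has a five-membered ring fused to a six-membered ring. The new bond that closes it is N2-N6, and no bond breaks. Three questions now open up. How far has N2-N6 come at the transition state? What do its neighbours C9-N5 and N4-N6 look like at that point? And what happens to the charge on the two atoms that join?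

Charges are IAO charges and bond orders are Wiberg bond orders in the IAO basis, at B3LYP-D3(BJ)/def2-SVP. The optimised saddle point has N2-N6 at 1.98 Å at the transition state, against N2-N6 at 1.35 Å at the product end of the path. In bond order, the same structure carries N2-N6 with a bond order of 0.45 at the transition state, beside C9-N5 with a bond order of 1.18 and N4-N6 with a bond order of 2.09. N2-N6 has made 37% of its change in bond order. This is an early transition state, and the path has a single stage.

Now the two joining atoms. The calculation places a charge of -0.32 e on N2 at the reactant end of the path beside a charge of -0.18 e on N2 at the transition state. At the other end of the new bond it has a charge of -0.13 e on N6 at the reactant end of the path beside a charge of -0.07 e on N6 at the transition state.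

Next comes the height of the climb. Energies are given in free energy (harmonic, 1 atm) at PBE0-D3(BJ)/def2-SVP//B3LYP-D3(BJ)/def2-SVP in the gas phase, unless something else is named, and a barrier is counted from the reactant at its lowest located minimum. In the calculation, the barrier in free energy (harmonic, 1 atm) above the reactant at its lowest located minimum in the gas phase, always with the saddle point and the minima on both sides as optimised at B3LYP-D3(BJ)/def2-SVP, comes to 21.0 kcal/mol at B3LYP-D3(BJ)/def2-SVP, 22.9 kcal/mol at M06-2X/6-311+G(d,p), 24.0 kcal/mol at M06-2X/def2-TZVP, 20.4 kcal/mol at PBE0-D3(BJ)/def2-TZVP and 21.2 kcal/mol at PBE0-D3(BJ)/def2-SVP.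

And where does the step end? The computed step closes with a -0.7 kcal/mol reaction energy in free energy (harmonic, 1 atm) between the separate, relaxed molecules of the two sides at PBE0-D3(BJ)/def2-SVP//B3LYP-D3(BJ)/def2-SVP in the gas phase.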